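Student: In `N#CCC[CH2:9][OH:6]>>[H][H].N#CCC[CH:9]=[O:6]`, which bonds have to be made and broken, and what do I allow on the barrier of a next step of this sort?

Tutor: H6-H9 has to be made, while C9-H9 and O6-H6 have to be broken. The steps of one class all share one pattern of changing bonds between the same elements; in this step a hydrogen-hydrogen bond forms, a carbon-hydrogen bond breaks, a hydrogen-oxygen bond breaks and a carbon-oxygen single bond becomes a double bond; the members are steps that start from one molecule, taken from two public data sets and computed anew. The sorting looks at the changing bonds and at which of them share an atom, at nothing beyond in the molecule; the members hold up to 9 non-hydrogen atoms. Now look at the one molecule we start from. It is a primary alcohol with a cyano group at the other end of its chain, and that chain holds four carbon atoms, counting the cyano carbon. Two methylene groups link the cyano group to C9. C9 is a methylene carbon too: it bears H9, a second hydrogen, the neighbouring methylene group and O6. O6 is the hydroxyl oxygen, bonded to C9 and to H6. The two hydrogens that have to pair up stand on neighbouring atoms, one on carbon and one on oxygen. No atom of the reactant carries a formal charge. At the saddle point the reacting atoms H6, H9, C9 and O6 form a ring of four atoms. New in the products are a hydrogen molecule and an aldehyde group, in which O6-C9 rises to a double bond and C9 bears one hydrogen. Geometries from B3LYP-D3(BJ)/def2-SVP; on them electronic energies in the gas phase, barriers from the minimum at the reactant end of the path. -0.6 kcal/mol: by so much this step's barrier moves from B3LYP/def2-SVP, 88.5 kcal/mol, to B3LYP-D3(BJ)/def2-SVP, 87.9 kcal/mol. Of its class 106 steps are computed alike: for them that move has a median of -0.5 kcal/mol, and eight of ten lie between -1.0 kcal/mol and -0.3 kcal/mol: this step lies inside that span. A small median move, -0.5 kcal/mol: the allowance is what to mind; the barrier at B3LYP-D3(BJ)/def2-SVP of a next step computed alike is estimated by its barrier at B3LYP/def2-SVP with the class's median added, give or take 0.5 kcal/mol: eight of ten or more of the counted steps lay inside. Left as it stands, this step's 88.5 kcal/mol at B3LYP/def2-SVP lies 0.6 kcal/mol from its barrier at B3LYP-D3(BJ)/def2-SVP; the sum with the median, 88.0 kcal/mol, is 0.1 kcal/mol off, within the allowance. This step is itself among the 106 steps counted.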